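`COC(OC)O[C:8](=[O:7])[N:3](C)[SiH3:4]`

On N3 of the reactant sit a methyl group and a silyl group built around Si4, and N3 is bonded to the carbonyl carbon C8. C8 holds the carbonyl oxygen O7 and a second oxygen, which leads on to a carbon bearing two methoxy groups. The reaction as drawn is `COC(OC)O[C:8](=[O:7])[N:3](C)[SiH3:4]>>COC(OC)O/[C:8]([O:7][SiH3:4])=[N:3]\C`. Si4-O7 forms and Si4-N3 breaks. N3-C8 rises to a double bond and C8-O7 drops to a single bond.

The step drawn here, read from left to right, is a 1,3-shift of a silyl group from nitrogen to oxygen.

What would one expect from these structures? The forecaster reasoned that silicon would readily expand beyond four coordination. O7 should then begin bonding to Si4 while Si4-N3 is still largely intact. Si4 should be effectively five-coordinate at the transition state, with a long but real bond to both N3 and O7. The forecaster concluded that Si4-O7 would form ahead of the loss of Si4-N3. A single transition state should connect the two ends directly with no intermediate, so the path should run in one stage. The transition state should sit roughly midway along the path. The forecaster reasoned that the small silyl group would keep the arrangement of N3, C8, O7 and Si4 affordable, and it expected the methyl and alkoxy groups to alter the energetics only mildly.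

The path comes next, and two conventions govern it. The setting, unless another is named: electronic energy, B3LYP-D3(BJ)/def2-SVP, the gas phase, with a barrier measured from the minimum at the reactant end of the path. By bond order is meant the Wiberg bond order in the IAO basis, by charge the IAO charge.

Look at Si4 between O7 and N3. 50% into the stretch of the path in which the bonds change, the electronic energy at B3LYP-D3(BJ)/def2-SVP in the gas phase stands at 19.2 kcal/mol above the minimum at the reactant end of the path; Si4-O7 is 1.95 Å long (bond order 0.42), Si4-N3 is 2.01 Å long (0.48).

Where does the transition state lie? 52% of the stretch of the path in which the bonds change lies before the transition state. The blind forecast that the transition state would be central holds: early or late is judged here by the bond orders: on average the two forming and breaking bonds have come 55% of their way at the transition state (early under 40%, late over 60%), which makes it central; the place on the way, in per cent of the stretch, is a second measure.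

How high is the transition state? The calculation gives a barrier of 17.1 kcal/mol above the minimum at the reactant end of the path, in electronic energy at ωB97M-V/def2-TZVP//B3LYP-D3(BJ)/def2-SVP in the gas phase. Beside it stands a barrier of 19.3 kcal/mol above the minimum at the reactant end of the path, in electronic energy at B3LYP-D3(BJ)/def2-SVP in the gas phase. The blind forecast of 24.0 kcal/mol for the barrier in electronic energy above the minimum at the reactant end of the path at B3LYP-D3(BJ)/def2-SVP in the gas phase was 4.7 kcal/mol too high.

Do the two bonds on silicon change together or one after the other? Si4-O7 is half changed at 45% of the stretch of the path in which the bonds change, and Si4-N3 is half changed at 53% of that stretch. The blind forecast that Si4-O7 would change before Si4-N3 along the path has the numbers leaning in its favour: they put Si4-O7 ahead, though not by enough on every measure for a firm call.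

In how many stages does the path run? The forecast that the path would run in one stage holds: along the path the bonds change in one stage.

Look once more at Si4, with O7 and N3 on either side of it. 98% into the stretch of the path in which the bonds change, the electronic energy at B3LYP-D3(BJ)/def2-SVP in the gas phase stands at 13.7 kcal/mol above the minimum at the reactant end of the path; Si4-O7 is 1.74 Å long (bond order 0.68), Si4-N3 is 2.57 Å long (0.12). The calculation arrives at a reaction energy of 12.4 kcal/mol between the minima at the two ends of the path, in electronic energy at B3LYP-D3(BJ)/def2-SVP in the gas phase.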